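`C[CH:8]=[N+:2]=[N-:1].C[C:7](C)=[CH2:9]`

How far does one group on C8 move the barrier when a diazo compound adds to an alkene? The structures come before any number. The methyl member joins `C[CH:8]=[N+:2]=[N-:1]` to `[CH2:9]=[C:7](C)C`, and the methoxycarbonyl member joins `COC(=O)[CH:8]=[N+:2]=[N-:1]` to the same alkene. In each, C8-C7 and N1-C9 form, and C8-N2 and C7-C9 each drop to a single bond. The products, `C[C@@H:8]1[N:2]=[N:1][CH2:9][C:7]1(C)C` and `COC(=O)[C@@H:8]1[N:2]=[N:1][CH2:9][C:7]1(C)C`, each hold a five-membered ring of C8, N2, N1, C9 and C7. The group that differs stands directly on C8, an atom that gains a bond. What has to be known, then? What happens to the barrier? Do the two new bonds at the transition state respond to the change, the one at C8 and the one at the far end of the diazo unit alike? And where does each reaction end?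

Any energy needs a stated convention: the level is ωB97M-V/def2-TZVP//B3LYP-D3(BJ)/def2-SVP in the gas phase and the energies are given in electronic energy, unless something else is named; a barrier is counted from the separated molecules. In the calculation, going from the methyl member to the methoxycarbonyl member raises the barrier in electronic energy above the separated molecules at ωB97M-V/def2-TZVP//B3LYP-D3(BJ)/def2-SVP in the gas phase by 3.5 kcal/mol, from 18.6 kcal/mol to 22.1 kcal/mol.

An energy alone leaves open what the bonds are doing at the saddle point, and that calls for a measure as well: by bond order is meant the Wiberg bond order in the IAO basis, at B3LYP-D3(BJ)/def2-SVP. Where on the path does the saddle point stand? The transition state is early in both members. The change sits on C8, and the inquiry begins with C8-C7. Has that bond come as far as N1-C9 in each member? At the transition state of the methyl member, C8-C7 and N1-C9 are about equally far along, and N1-C9 and C8-C7 are about equally far along at the transition state of the methoxycarbonyl member. Set side by side, the two members are about the same in the mean share of their change in bond order that the two forming bonds have made, the share of its change in bond order that C8-C7 has made and the synchronicity, all at the transition state.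

One bond still needs its own check, at the end of the diazo unit remote from the group. How far has N1-C9 come in each member? The share of its change in bond order that N1-C9 has made at the transition state of the methyl member, 33%, is smaller than that at the transition state of the methoxycarbonyl member, 39%.

Where does each reaction end, once the ring is closed? The reaction energy in electronic energy between the separate, relaxed molecules of the two sides at ωB97M-V/def2-TZVP//B3LYP-D3(BJ)/def2-SVP in the gas phase for the methyl member, -38.9 kcal/mol, is lower than that for the methoxycarbonyl member, -30.4 kcal/mol.

How far does the effect hang on the level of theory? The barrier in electronic energy above the separated molecules at B3LYP-D3(BJ)/def2-SVP in the gas phase for the methyl member, 14.9 kcal/mol, is lower than that for the methoxycarbonyl member, 17.1 kcal/mol.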